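The step as drawn is `C[N+:7](C)([CH2:2][C:9](F)=[CH2:4])[O-:8]>>C[N:7](C)[O:8][CH2:4][C:9](F)=[CH2:2]`. On the left, N7 carries two methyl groups and a formal positive charge, and O8 is bonded to it with a formal negative charge. C2 is the methylene that ties N7 to C9, C9 bears the fluorine, and C4 is the methylene end of the double bond to C9. On the right, O8 is bonded to C4, N7 is neutral and the double bond stands between C9 and C2. So C4-O8 forms and C2-N7 breaks, C4-C9 drops to a single bond and C9-C2 rises to a double bond. As drawn, from left to right, this step is a [2,3]-Meisenheimer rearrangement of an allylic amine oxide.

From these structures the forecaster reasoned that the driving force would lie in the reactant itself. It argued that a weak dative link between oxygen and a charged nitrogen would be traded for a neutral product with a normal carbon-oxygen single bond. It expected the new carbon-oxygen bond to more than repay the lost carbon-nitrogen bond. The forecaster thought this built-in push would keep the climb easy. The forecaster reasoned that the charge-separated reactant would be especially unstable beside the neutral product, and that the step should be strongly downhill.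

How high is the climb? Unless something else is named, an energy here is an electronic energy at ωB97M-V/def2-TZVP on geometries from B3LYP-D3(BJ)/def2-SVP in the gas phase and a barrier is counted from the reactant at its lowest located minimum. On that footing the calculation gives a 23.9 kcal/mol barrier above the reactant at its lowest located minimum, in electronic energy at ωB97M-V/def2-TZVP//B3LYP-D3(BJ)/def2-SVP in the gas phase. The blind forecast of 21.0 kcal/mol for the barrier in electronic energy above the reactant at its lowest located minimum at ωB97M-V/def2-TZVP//B3LYP-D3(BJ)/def2-SVP in the gas phase turned out 2.9 kcal/mol too low.

Next the same saddle point goes to other levels of theory. Level after level on the same structures (the saddle point and the minima on both sides, from B3LYP-D3(BJ)/def2-SVP), the barrier in electronic energy above the reactant at its lowest located minimum in the gas phase reads 11.8 kcal/mol at B3LYP-D3(BJ)/def2-SVP, 23.6 kcal/mol at M06-2X/6-31G(d), 22.4 kcal/mol at ωB97X-D/def2-TZVP and 23.9 kcal/mol at ωB97M-V/def2-TZVP. Two of those readings can be put against the starting level. Set against B3LYP-D3(BJ)/def2-SVP, M06-2X/6-31G(d)//B3LYP-D3(BJ)/def2-SVP raises the barrier, counted from the reactant at its lowest located minimum, by 11.8 kcal/mol; both barriers are in electronic energy in the gas phase. In the same way, set against B3LYP-D3(BJ)/def2-SVP, ωB97X-D/def2-TZVP//B3LYP-D3(BJ)/def2-SVP raises the barrier, counted from the reactant at its lowest located minimum, by 10.6 kcal/mol; both barriers are in electronic energy in the gas phase.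

Solvent comes last, with two models for each of two solvents. The barrier, counted from the reactant at its lowest located minimum, rises by 5.4 kcal/mol on the way from the gas phase into a conductor-like polarizable continuum model of acetonitrile, at B3LYP-D3(BJ)/def2-SVP, in electronic energy, and the barrier, counted from the reactant at its lowest located minimum, rises by 4.0 kcal/mol on the way from the gas phase into the SMD (solvation model based on density) continuum model of acetonitrile, at B3LYP-D3(BJ)/def2-SVP, in electronic energy. For the second solvent, the barrier, counted from the reactant at its lowest located minimum, rises by 3.1 kcal/mol on the way from the gas phase into a conductor-like polarizable continuum model of toluene, at B3LYP-D3(BJ)/def2-SVP, in electronic energy, and the barrier, counted from the reactant at its lowest located minimum, rises by 1.8 kcal/mol on the way from the gas phase into the SMD (solvation model based on density) continuum model of toluene, at B3LYP-D3(BJ)/def2-SVP, in electronic energy.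

That leaves the question of where the step leads. The step ends with a -13.4 kcal/mol reaction energy between the minima at the two ends of the path, in electronic energy at ωB97M-V/def2-TZVP//B3LYP-D3(BJ)/def2-SVP in the gas phase. The path closes on a -17.3 kcal/mol reaction energy between the minima at the two ends of the path, in electronic energy at B3LYP-D3(BJ)/def2-SVP in the gas phase. The product comes in with a -13.2 kcal/mol reaction energy between the reactant and the product, each at its lowest located minimum, in electronic energy at ωB97M-V/def2-TZVP//B3LYP-D3(BJ)/def2-SVP in the gas phase. The blind forecast of -28.0 kcal/mol for the reaction energy in electronic energy between the reactant and the product, each at its lowest located minimum at ωB97M-V/def2-TZVP//B3LYP-D3(BJ)/def2-SVP in the gas phase turned out 14.8 kcal/mol too low.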